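Student: In this rearrangement of an allyl vinyl ether, where on the path does the transition state lie, and do the two main bonds change as a pair or one by one?

Start with what the drawing tells you. The reactant is `CCC(=O)/[CH:9]=[CH:4]/[O:1][CH2:8][CH:6]=[CH2:3]`. O1 is the ether oxygen. On one side it carries the allyl group, made of the methylene carbon C8, then C6, then the terminal methylene carbon C3. On the other side it carries C4, which is doubly bonded to C9, and C9 bears the propanoyl group. The product is `CCC(=O)[C@@H:9]([CH2:3][CH:6]=[CH2:8])[CH:4]=[O:1]`. Reading one structure against the other, C9-C3 forms and O1-C8 breaks. C4-O1 rises to a double bond, the aldehyde of the product, and C8-C6 rises to a double bond as well. C9-C4 drops to a single bond, and C6-C3 drops to a single bond. The reacting atoms form a ring of six atoms at the transition state, and the path followed here is the boat one, with the carbonyl of the propanoyl group s-cis to the reacting C9-C4 double bond.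

What would one expect from the structures alone? A forecaster who saw no numbers reasoned that the boat should cost something extra. It thought that the acyl group on C9 would take up developing negative character and would bring the barrier down somewhat. The forecaster argued that this same group would let the ether bond stretch before the new carbon-carbon bond took hold. It expected the transition state to be early, since it judged that the energy would be dominated by the stretching of the ether bond and that the product would be much the more stable side. The forecaster assumed that a pericyclic step with one saddle point would run in one stage.

Now walk the path. Two conventions come in at this point: energies are given in electronic energy at B3LYP-D3(BJ)/def2-SVP in the gas phase, unless something else is named, and a barrier is counted from the minimum at the reactant end of the path, and the bond orders are of Wiberg's kind, in the IAO basis and the charges are IAO charges.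

Look at the ether bond and at the gap between the two carbon ends on the way up: 26% into the stretch of the path in which the bonds change, the electronic energy at B3LYP-D3(BJ)/def2-SVP in the gas phase stands at 29.6 kcal/mol above the minimum at the reactant end of the path; C9-C3 is 2.54 Å long (bond order 0.14), O1-C8 is 1.84 Å long (0.56).

The top of the path comes next. In the calculation it amounts to a 31.9 kcal/mol barrier in electronic energy above the minimum at the reactant end of the path at B3LYP-D3(BJ)/def2-SVP in the gas phase, and a second energy on the same geometry gives a 37.8 kcal/mol barrier in electronic energy above the minimum at the reactant end of the path at ωB97M-V/def2-TZVP//B3LYP-D3(BJ)/def2-SVP in the gas phase. On the height, the blind forecast of 30.0 kcal/mol for the barrier in electronic energy above the minimum at the reactant end of the path at B3LYP-D3(BJ)/def2-SVP in the gas phase came out 1.9 kcal/mol too low, which counts as a hit.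

Where along the bond changes is that top? The transition state lies at 39% of the stretch of the path in which the bonds change. As to its position, the blind forecast that the transition state would be early does not hold: judged by how far the bond changes have come, the transition state is central.

Beyond the top, watch the same two bonds again, now on the product side: 74% into the stretch of the path in which the bonds change, the electronic energy at B3LYP-D3(BJ)/def2-SVP in the gas phase stands at 19.4 kcal/mol above the minimum at the reactant end of the path; C9-C3 is 1.97 Å long (bond order 0.71), O1-C8 is 2.36 Å long (0.07).

That leaves your question about the sequence. O1-C8 is half changed at 32% of the stretch of the path in which the bonds change, while C9-C3 is half changed at 57% of that stretch. The blind forecast that O1-C8 would change before C9-C3 along the path holds: along the path C9-C3 lags behind O1-C8.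

Last, the form of the path as a whole: the forecast that the path would run in one stage holds: the path runs in one stage.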